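What are the barrier, the lengths of the forming bonds and the position of the transition state in the step `CC(C)[N:8]=[N+:2]=[N-:4].COC(=O)C[C:5]#[CH:1]>>COC(=O)C[c:5]1[n:4][n:2][n:8](C(C)C)[cH:1]1`?

At first sight the forecaster judged the substituents to be electronically mild. The step drawn here, read from left to right, is a 1,3-dipolar cycloaddition of an azide to an alkyne. Partner A is `CC(C)[N:8]=[N+:2]=[N-:4]`, which bears N2, N4 and N8, and partner B is `[CH:1]#[C:5]CC(=O)OC`, which bears C1 and C5. N8 bears the isopropyl group, C5 bears the methylene ester group, and C1 bears a hydrogen. N2 carries the formal positive charge of the azide chain and N4 the formal negative charge. Two bonds form, N8-C1 and N4-C5, and the drawn product contains a five-membered ring.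

The forecaster reasoned that the isopropyl group would be a weak donor. It thought that the methylene ester would act as a weakly withdrawing, saturated spacer. The forecaster concluded that no strong donor-acceptor match would pull the barrier far down. It expected that both molecules would have to bend before the new bonds could form well, and it guessed its figure for the barrier from that. The forecaster mistook N4 for the more nucleophilic end of the azide, which is in fact the substituted nitrogen N8, and reasoned that N4 would attack C5. It expected the substituent at C5 to keep N4-C5 a little longer than N8-C1. The forecaster reasoned that both bonds would still be distant from their final lengths and that the ring would have begun to bend only slightly. It concluded that the transition state would be central.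

Start with the lengths of the two bonds that form. The optimised structure has N8-C1 at 2.16 Å at the transition state, and the forecast of 2.14 Å for N8-C1 came out 0.02 Å too short, which counts as a hit. The other new bond comes out as N4-C5 at 2.23 Å. The forecast of 2.23 Å for N4-C5 came out exactly right, which counts as a hit. N4-C5 at the transition state, 2.23 Å, is longer than N8-C1, 2.16 Å. The finished ring has N8-C1 at 1.36 Å at the product end of the path and N4-C5 at 1.36 Å.

Charges are IAO charges and bond orders are Wiberg bond orders in the IAO basis, at B3LYP-D3(BJ)/def2-SVP. How far has each bond come at the saddle point? The calculation assigns a bond order of 0.29 for N8-C1 at the transition state and a bond order of 0.28 for N4-C5. The bonds of the azide chain and the alkyne stand at a bond order of 1.46 for N8-N2, a bond order of 2.12 for N2-N4 and a bond order of 2.55 for C1-C5. N8-C1 has made 23% of its change in bond order, and N4-C5 has made 20% of its change in bond order. The two forming bonds have made 22% of their change in bond order on average. At the transition state, N8-C1 and N4-C5 are about equally far along. The blind forecast that the transition state would be central does not hold: the transition state is early. The path has a single stage, and along the path N8-C1 and N4-C5 change together.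

Where do the frontier orbitals of the two molecules lie? In the calculation, partner A has the HOMO of partner A at -6.9 eV at B3LYP-D3(BJ)/def2-SVP and the LUMO of partner A at -0.7 eV at B3LYP-D3(BJ)/def2-SVP. Partner B has the HOMO of partner B at -7.3 eV at B3LYP-D3(BJ)/def2-SVP and the LUMO of partner B at 0.0 eV at B3LYP-D3(BJ)/def2-SVP. The gap from the HOMO of partner A to the LUMO of partner B at B3LYP-D3(BJ)/def2-SVP, 6.9 eV, is larger than the gap from the HOMO of partner B to the LUMO of partner A at B3LYP-D3(BJ)/def2-SVP, 6.6 eV. The saddle point carries a net charge of 0.02 e on partner A at the transition state and a net charge of -0.02 e on partner B at the transition state.

Now the energies; unless the sentence names something else, read every energy as electronic energy at ωB97M-V/def2-TZVP on geometries from B3LYP-D3(BJ)/def2-SVP in the gas phase and every barrier as measured from the separated molecules. What does it cost to bring the two molecules into their saddle-point shapes? The answer begins with 18.0 kcal/mol of electronic energy to distort partner A into its transition-state shape at B3LYP-D3(BJ)/def2-SVP in the gas phase. Beside it stands 8.1 kcal/mol of electronic energy to distort partner B into its transition-state shape at B3LYP-D3(BJ)/def2-SVP in the gas phase. Once the two distorted molecules meet, the calculation has an electronic interaction energy of -12.0 kcal/mol between the two distorted partners at the transition state at B3LYP-D3(BJ)/def2-SVP in the gas phase.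

For the step as a whole, the computed result is a reaction energy that comes to -77.9 kcal/mol between the separate, relaxed molecules of the two sides, in electronic energy at ωB97M-V/def2-TZVP//B3LYP-D3(BJ)/def2-SVP in the gas phase. How high is the step? The geometry level yields a barrier that comes to 14.0 kcal/mol above the separated molecules, in electronic energy at B3LYP-D3(BJ)/def2-SVP in the gas phase. The answer to the question posed is a barrier that comes to 19.5 kcal/mol above the separated molecules, in electronic energy at ωB97M-V/def2-TZVP//B3LYP-D3(BJ)/def2-SVP in the gas phase. The blind forecast of 25.5 kcal/mol for the barrier in electronic energy above the separated molecules at ωB97M-V/def2-TZVP//B3LYP-D3(BJ)/def2-SVP in the gas phase came out 6.0 kcal/mol too high.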